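How far apart do the two calculated barriers of the step `C/[C:6](O)=[N:1]/[C:3](O)=[CH:8]\C>>C[C:6]1(O)[N:1]2[C:3]1(O)[CH:8]2C` lie, does this step go with its class, and what is to be allowed for on a next step of that class?

As drawn, C6 bears a methyl group and a hydroxyl group, C3 bears a hydroxyl group, C8 bears one hydrogen and a methyl group, and N1 carries no hydrogen and stands between C6 and C3. In this step a carbon-carbon bond forms, a carbon-nitrogen bond forms, a carbon-carbon double bond becomes a single bond and a carbon-nitrogen double bond becomes a single bond; the steps of its class, steps that start from one molecule, taken from a public data set and computed anew, all share this pattern of bonds between the same elements. The class takes in which changing bonds share an atom and leaves out all else in a structure; in size the members go up to 9 non-hydrogen atoms.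

The reactant `C/[CH:8]=[C:3](O)\[N:1]=[C:6](\C)O` is an open, uncharged chain running C6, N1, C3, C8, with a double bond at each end of the chain, C6-N1 and C3-C8. The product `C[CH:8]1[N:1]2[C:6](C)(O)[C:3]12O` is an uncharged isomer of it. C3-C6 forms between the two carbons that bear hydroxyl groups, and this closes a three-membered ring of C3, C6 and N1. C8-N1 forms between the end of the chain and the nitrogen, and this closes another three-membered ring, of C3, C8 and N1. The two rings share the C3-N1 bond. C6-N1 drops to a single bond, and C3-C8 drops to a single bond. N1 now bears three ring bonds and C3 bears three ring bonds beside its hydroxyl group, while C6 and C8 each bear two ring bonds beside the groups they had.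

Gas phase, electronic energies, barriers from the minimum at the reactant end of the path; the geometries come from B3LYP-D3(BJ)/def2-SVP. From B3LYP/def2-SVP to B3LYP-D3(BJ)/def2-SVP this step's barrier goes from 89.4 kcal/mol to 88.2 kcal/mol: by -1.2 kcal/mol. Over 91 steps of the class, computed alike, that change has a median of -0.4 kcal/mol; its middle eight tenths run from -1.6 kcal/mol to +0.5 kcal/mol: this step lies inside that span. The class's median move is small, -0.4 kcal/mol, so it is the allowance that counts; the barrier at B3LYP-D3(BJ)/def2-SVP of a next step computed alike is estimated by its barrier at B3LYP/def2-SVP with the class's median added, give or take 1.2 kcal/mol: of the steps counted, eight of ten or more bear that out. This step's own barriers, 89.4 kcal/mol at B3LYP/def2-SVP and 88.2 kcal/mol at B3LYP-D3(BJ)/def2-SVP, differ by 1.2 kcal/mol; the sum with the median, 89.0 kcal/mol, is 0.8 kcal/mol off, within the allowance. The 91 steps counted include this step.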